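Picture the forecaster's first thought on seeing the structures: it thought of a four-centre fragmentation. Let us look at what is drawn before we hear the rest. The reactant is `C=[CH:3][CH:8](OC(=O)O)[OH:6]`. C8 carries the hydroxyl group, a vinyl group through C3, and a carbonic acid ester group through oxygen. The products are `O=C(O)O[CH:8]=[O:6]` and `C=[CH2:3]`. What has to change between the two pictures? O6-H6 breaks, C8-C3 breaks, and C3-H6 forms. In the drawn product C8-O6 rises to a double bond. The four reacting atoms H6, O6, C8 and C3 make up a ring of four atoms at the saddle point.

Now the forecaster's argument. The forecaster reasoned that a ring this small would force the hydrogen into an awkward bridge between oxygen and carbon. It reasoned that the orbitals of the breaking carbon-carbon bond and of the forming carbon-hydrogen bond would overlap poorly, so the barrier should be very high. The forecaster thought that the lone pair of the ester oxygen would support the developing carbonyl group, which should take something off that height. On the lengths, the forecaster argued that carbon-carbon cleavage would be the most demanding part and should be well elongated before the hydrogen could sit on C3. The hydrogen was expected to lie between its two heavy atoms, with the oxygen-hydrogen bond stretched. The forecaster judged that a largely broken carbon-carbon bond set against a partly transferred hydrogen should give a central transition state.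

What does the saddle point look like, then? You begin with the geometry. The calculation gives C3-H6 at 1.31 Å and O6-H6 at 1.39 Å and C8-C3 at 1.85 Å at the transition state. Lengths alone do not tell you what share of its change each bond has made, and for that you need bond orders. A word on what they are: the bond orders are of Wiberg's kind, in the IAO basis and the charges are IAO charges, at B3LYP-D3(BJ)/def2-SVP on the data set's geometries. With that settled, the calculation gives a C3-H6 bond order of 0.38 at the transition state, an O6-H6 bond order of 0.24 and a C8-C3 bond order of 0.52. The carbonyl bond in the making shows a C8-O6 bond order of 1.27. How far has each of the three bonds come? On the hydrogen's two bonds: O6-H6 has made 72% of its change in bond order, and C3-H6 has made 40% of its change in bond order. On the carbon-carbon bond: C8-C3 has made 47% of its change in bond order. Over all three: on average the three forming and breaking bonds stand at 53% of their change in bond order. The calculation also gives a synchronicity of 0.82 at the transition state. And where does the charge sit in the ring? The calculation finds H6 with a charge of 0.35 e at the transition state, O6 with a charge of -0.60 e and C3 with a charge of -0.33 e.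

Now you are ready to ask how high the saddle point stands. A convention comes with that question: what follows is electronic energy at B3LYP-D3/TZVP in the gas phase wherever nothing else is named, with each barrier counted from the reactant as the data set optimised it on its own. The saddle point and the energies, at B3LYP-D3/TZVP, come from the RGD1 data set, which assigned the saddle point to this reaction with a trained classifier and reports no path followed from it at a DFT level; ours, on the data set's geometries, are the bond orders and charges, at B3LYP-D3(BJ)/def2-SVP. For the forward direction the calculation gives a barrier of 84.3 kcal/mol in electronic energy at B3LYP-D3/TZVP in the gas phase (above the reactant as the data set optimised it on its own). What about the two sides against each other? The calculation gives a reaction energy of 11.8 kcal/mol in electronic energy at B3LYP-D3/TZVP in the gas phase (between the molecules of the two sides, each as the data set optimised it on its own). For the way back, ethylene and the formyl compound meet a reverse barrier of 72.5 kcal/mol in electronic energy at B3LYP-D3/TZVP in the gas phase (above the separate products, each as the data set optimised it on its own).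

That leaves the verdicts, item by item. On the height: the blind forecast of 63.0 kcal/mol for the barrier in electronic energy at B3LYP-D3/TZVP in the gas phase (above the reactant as the data set optimised it on its own) lies 21.3 kcal/mol under the calculated value. On the oxygen-hydrogen distance: the blind forecast of 1.25 Å for O6-H6 at the transition state is 0.14 Å shorter than the calculated value and counts as a hit. On the carbon-carbon distance: the forecast of 2.05 Å for C8-C3 is 0.20 Å longer than the calculated value. On the look of the saddle point: the blind forecast that the transition state would be central holds: the transition state is central.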